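Question: what does "the barrier" of the cycloaddition of `[CH2:8]=[CH:1]/[CH:3]=[CH:9]/OC` with `COC[CH:6]=[O:7]` to `COC[C@@H]1CC=C[C@H](OC)O1` mean, and how does the number depend on how it is quoted?

Start with the drawn structures. In the diene a methoxy group sits on C9, while C8 is an unsubstituted methylene end. In the aldehyde the carbonyl carbon C6 carries a methoxymethyl group and a double bond to O7. Two new bonds close a six-membered ring: C8-C6 forms and C9-O7 forms. Inside the ring C1-C3 rises to a double bond, while C8-C1, C3-C9 and C6-O7 drop to single bonds. In the product C9 bears two oxygen atoms.

The forecaster reasoned that the methoxy group on C9 pushes electron density toward C8, and it reasoned that the methoxymethyl group makes C6 somewhat more electrophilic. It expected this polarization to ease the climb. The forecaster thought that an unactivated carbonyl group would remain a reluctant partner, and that the lost conjugation of the diene would cost energy. For the reaction energy, the forecaster argued that trading two pi bonds for two sigma bonds should release energy, and that a six-membered ring would add no penalty. It expected the lost conjugation of the diene with its methoxy group to take something back.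

A convention is needed before any energy: energies are given in electronic energy at ωB97M-V/def2-TZVP//B3LYP-D3(BJ)/def2-SVP in the gas phase, unless something else is named, and a barrier is counted from the separated molecules. The calculation gives an 18.9 kcal/mol barrier in electronic energy above the separated molecules at ωB97M-V/def2-TZVP//B3LYP-D3(BJ)/def2-SVP in the gas phase. On the height of the climb, the blind forecast of 19.0 kcal/mol for the barrier in electronic energy above the separated molecules at ωB97M-V/def2-TZVP//B3LYP-D3(BJ)/def2-SVP in the gas phase came out 0.1 kcal/mol too high, which counts as a hit. On the energy of the product side, the blind forecast of -22.0 kcal/mol for the reaction energy in electronic energy between the separate, relaxed molecules of the two sides at ωB97M-V/def2-TZVP//B3LYP-D3(BJ)/def2-SVP in the gas phase came out 9.9 kcal/mol too high.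

Now the kind of energy, step by step. According to the calculation, going from electronic energy to electronic energy with zero-point energy raises the barrier, counted from the separated molecules, by 2.1 kcal/mol. For the next kind, going from electronic energy to enthalpy raises the barrier, counted from the separated molecules, by 1.2 kcal/mol. With the harmonic thermal terms the calculation gives a 34.2 kcal/mol barrier in free energy (harmonic, 1 atm) above the separated molecules at ωB97M-V/def2-TZVP//B3LYP-D3(BJ)/def2-SVP in the gas phase. With the other handling of the soft vibrations it gives a 34.9 kcal/mol barrier in free energy (low modes after Grimme, 1 atm) above the separated molecules at ωB97M-V/def2-TZVP//B3LYP-D3(BJ)/def2-SVP in the gas phase. The standard state of a free energy for dissolved species fixes every species at a concentration of one mole per litre in place of the pressure of an ideal gas. In that standard state the calculation gives a 33.0 kcal/mol barrier in free energy (low modes after Grimme, 1 M) above the separated molecules at ωB97M-V/def2-TZVP//B3LYP-D3(BJ)/def2-SVP in the gas phase.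

Next the level of theory, with the saddle point left as it is: on this one geometry the barrier in electronic energy above the separated molecules in the gas phase comes to 13.8 kcal/mol at B3LYP-D3(BJ)/def2-SVP, 16.7 kcal/mol at M06-2X/def2-SVP, 19.6 kcal/mol at M06-2X/def2-TZVP, 15.0 kcal/mol at ωB97M-V/def2-SVP and 18.9 kcal/mol at ωB97M-V/def2-TZVP. Against the geometry's own level, going from B3LYP-D3(BJ)/def2-SVP to M06-2X/def2-TZVP//B3LYP-D3(BJ)/def2-SVP, in electronic energy in the gas phase, raises the barrier by 5.8 kcal/mol. Finally the medium: the calculation finds that going from the gas phase to a conductor-like polarizable continuum model of acetonitrile at B3LYP-D3(BJ)/def2-SVP, in electronic energy, raises the barrier by 1.8 kcal/mol.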